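The forecaster in this case could see the structures, the bonds that change, the level, the medium and what was asked; it could see no number of the calculation. What lay before it was the reaction `CC(C)C[C@:6]1(C(F)(F)F)[CH2:7][C:1](=O)[O:3]1>>CC(C)C[C:6](C(F)(F)F)=[CH2:7].O=[C:1]=[O:3]`. The step drawn here, read from left to right, is a loss of carbon dioxide from a beta-lactone ([2+2] cycloreversion to an alkene). The reactant `CC(C)C[C@:6]1(C(F)(F)F)[CH2:7][C:1](=O)[O:3]1` has a four-membered ring that holds one oxygen atom and a carbonyl carbon. Going round that ring, C6 is joined to C7, C7 to C1, C1 to O3 and O3 back to C6. C6 is a quaternary carbon: beside its two ring bonds it bears an isobutyl group and a trifluoromethyl group. C7 is an unsubstituted methylene, and C1 carries the carbonyl oxygen outside the ring. Reading across the arrow, C7-C1 and C6-O3 break. C7-C6 rises to a double bond in the alkene `C=C(CC(C)C)C(F)(F)F`, and O3-C1 rises to a double bond in `O=C=O`.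

Three questions remain for a reader of these structures: how high the barrier stands, how long the two breaking bonds are at the transition state, and where along the path that state lies. The forecaster reasoned that the isobutyl group on C6 should stabilize positive charge at that carbon and lower the barrier, but that the trifluoromethyl group should destabilize that charge by induction. The unsubstituted methylene C7 would offer no extra stabilization to negative character there. The forecaster concluded that the barrier should stand above that of a simple alkyl lactone. The great stability of carbon dioxide was thought to hold that barrier in check. The forecaster pictured C6-O3 as considerably elongated at the transition state, and it expected C7-C1 to be stretched moderately from a normal single bond. The forecaster judged the step strongly exothermic, and it concluded that the transition state should be central.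

The calculation begins with the saddle point itself, which carries a single imaginary frequency of 833i cm-1, and the path runs in one stage. How high does that point stand? Unless something else is named, an energy here is an electronic energy at ωB97M-V/def2-TZVP on geometries from B3LYP-D3(BJ)/def2-SVP in the gas phase, and a barrier is counted from the reactant at its lowest located minimum. On the geometries optimised at B3LYP-D3(BJ)/def2-SVP, the saddle point's and those of the minima on both sides, the barrier in electronic energy above the reactant at its lowest located minimum in the gas phase comes to 39.0 kcal/mol at B3LYP-D3(BJ)/def2-SVP, 38.6 kcal/mol at B3LYP/6-31G(d), 43.9 kcal/mol at PBE0-D3(BJ)/def2-SVP, 43.8 kcal/mol at ωB97X-D/def2-TZVP and 44.4 kcal/mol at ωB97M-V/def2-TZVP. The blind forecast of 44.0 kcal/mol for the barrier in electronic energy above the reactant at its lowest located minimum at ωB97M-V/def2-TZVP//B3LYP-D3(BJ)/def2-SVP in the gas phase came out 0.4 kcal/mol too low, which counts as a hit. For the step as a whole, the calculation arrives at a reaction energy in electronic energy between the separate, relaxed molecules of the two sides at ωB97M-V/def2-TZVP//B3LYP-D3(BJ)/def2-SVP in the gas phase that comes to -8.8 kcal/mol.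

The next question is the geometry of the ring at the saddle point, and the carbon-carbon ring bond comes up for inspection. Along the path the calculation places C7-C1 at 1.52 Å at the reactant end of the path and C7-C1 at 1.80 Å at the transition state. The forecast of 1.85 Å for C7-C1 came out 0.05 Å too long, which counts as a hit. The carbon-oxygen ring bond is the other one to examine. Here the optimised structures have C6-O3 at 1.47 Å at the reactant end of the path and C6-O3 at 2.13 Å at the transition state. The forecast of 2.25 Å for C6-O3 came out 0.12 Å too long, which counts as a hit.

And the motion across the saddle point? C7-C1 makes up 73% of the stretching of the two breaking bonds in the imaginary mode, and C6-O3 makes up 27% of the stretching of the two breaking bonds in the imaginary mode.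

Lengths alone leave open how much of each bond survives at that point, so the electronic description is needed as well. By bond order is meant the Wiberg bond order in the IAO basis, by charge the IAO charge, at B3LYP-D3(BJ)/def2-SVP. The bond order of C7-C1 at the transition state, 0.54, is larger than that of C6-O3, 0.20. The remaining two ring bonds have a C7-C6 bond order of 1.27 at the transition state and an O3-C1 bond order of 1.47. How far has each breaking bond come? C7-C1 has covered 43% of the way to its product bond order, and C6-O3 has covered 77% of the way to its product bond order. The two breaking bonds have made 60% of their change in bond order on average, with a synchronicity of 0.72 at the transition state. The blind forecast that the transition state would be central does not hold: this is a late transition state.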